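Look first at the molecule `C/[N+:4]([CH2-:5])=[CH:6]\C`, and you will see a chain of three atoms. N4 stands in the middle and carries a methyl group. C6 is joined to N4 by a double bond as drawn, and it carries a methyl group of its own and one hydrogen. C5 is a methylene end with two hydrogens and the formal negative charge, while N4 holds the formal positive charge. Now take the alkyne `CC(C)[C:7]#[CH:1]`. C7 carries an isopropyl group, and C1 carries a hydrogen. So each molecule brings one substituted carbon and one unsubstituted carbon. How many ways can these ends meet?

There are two ways. In one, C6 meets C1 and C5 meets C7: `C/[N+:4]([CH2-:5])=[CH:6]\C.CC(C)[C:7]#[CH:1]>>CC(C)[C:7]1=[CH:1][C@@H:6](C)[N:4](C)[CH2:5]1`. The new bonds are C6-C1 and C5-C7, and each substituted carbon lands on an unsubstituted one. That is what the name substituted carbon at unsubstituted carbon means. In the other, C6 meets C7 and C5 meets C1: `C/[N+:4]([CH2-:5])=[CH:6]\C.CC(C)[C:7]#[CH:1]>>CC(C)[C:7]1=[CH:1][CH2:5][N:4](C)[C@@H:6]1C`. The new bonds are C6-C7 and C5-C1, and the two substituted carbons end up bonded to each other. That is the substituted carbon at substituted carbon path. Each product is drawn with a five-membered ring that holds N4, and with a double bond between C1 and C7.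

What did a forecaster make of this fork, seeing the structures alone? The forecaster reasoned that C1 would be the more accessible end of the alkyne. It reasoned that the nucleophilic orbital of the first molecule would be somewhat concentrated at C6 (probably a mistake, as the methyl on C6 should shift that orbital towards C5), and, on that premise, that C6 to C1 with C5 to C7 would be the natural electronic match. The forecaster argued that the methyl on C6 would have to approach the isopropyl group on C7 in the other path. The forecaster expected that the path placing the substituted carbon at the unsubstituted carbon would have the lower barrier.

The setting, unless another is named: electronic energy, ωB97M-V/def2-TZVP//B3LYP-D3(BJ)/def2-SVP, the gas phase, with a barrier measured from the separated molecules. On the two barriers: the blind forecast that the substituted carbon at unsubstituted carbon path would have the lower barrier does not hold: the barrier in electronic energy above the separated molecules at ωB97M-V/def2-TZVP//B3LYP-D3(BJ)/def2-SVP in the gas phase on the substituted carbon at substituted carbon path, -1.0 kcal/mol, and that on the substituted carbon at unsubstituted carbon path, -1.2 kcal/mol, are about the same. How far apart are they? The barrier in electronic energy above the separated molecules at ωB97M-V/def2-TZVP//B3LYP-D3(BJ)/def2-SVP in the gas phase of the substituted carbon at unsubstituted carbon path and that of the substituted carbon at substituted carbon path lie 0.2 kcal/mol apart, which counts as about the same. The substituted carbon at unsubstituted carbon path and the substituted carbon at substituted carbon path lie too close to name a winner. And what do you find at the far end of each path, in the products? The reaction energy in electronic energy between the separate, relaxed molecules of the two sides at ωB97M-V/def2-TZVP//B3LYP-D3(BJ)/def2-SVP in the gas phase on the substituted carbon at substituted carbon path, -91.4 kcal/mol, and that on the substituted carbon at unsubstituted carbon path, -91.0 kcal/mol, are about the same.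

Now go back to the transition states. Charges are IAO charges and bond orders are Wiberg bond orders in the IAO basis, at B3LYP-D3(BJ)/def2-SVP. Where do the two saddle points stand on their paths? The transition state is early in both paths. Does either path make one of its new bonds ahead of the other? At the transition state of the substituted carbon at unsubstituted carbon path, C5-C7 and C6-C1 are about equally far along. At the transition state of the substituted carbon at substituted carbon path, C5-C1 and C6-C7 are about equally far along. Set side by side, the two paths are about the same in the mean share of their change in bond order that the two forming bonds have made, the charge on C6 and the synchronicity, all at the transition state.

You can still look atom by atom at the charges. Begin with the methylene end. The charge on C5 at the transition state of the substituted carbon at unsubstituted carbon path, -0.35 e, is more negative than that at the transition state of the substituted carbon at substituted carbon path, -0.32 e. Then move to the two alkyne carbons, where one path shows -0.28 e on C1 at the transition state of the substituted carbon at unsubstituted carbon path and -0.06 e on C7. The other path shows -0.27 e on C1 at the transition state of the substituted carbon at substituted carbon path and -0.08 e on C7.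

And what do the barriers look like with the method that produced the optimised structures? The barrier in electronic energy above the separated molecules at B3LYP-D3(BJ)/def2-SVP in the gas phase on the substituted carbon at substituted carbon path, -3.0 kcal/mol, and that on the substituted carbon at unsubstituted carbon path, -3.3 kcal/mol, are about the same.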